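Two bonds have to be made in `CC(C)/[CH:2]=[S+:6]/[O-:8].C/[CH:9]=[CH:7]/OC(F)(F)F>>CC(C)[C@@H:2]1[S:6][O:8][C@@H:7](OC(F)(F)F)[C@@H:9]1C`, C2-C9 and O8-C7, and none of the bonds drawn is broken outright, while C2-S6 and C9-C7 each drop to a single bond. As drawn, from left to right, this step is a 1,3-dipolar cycloaddition of a sulfine (a thiocarbonyl oxide) to an alkene.

The sulfine is a chain of three atoms: C2, S6 and O8. C2 carries one hydrogen and an isopropyl group and is double-bonded to S6. S6 bears the formal positive charge and is singly bonded to O8, which bears the formal negative charge. The isopropyl group and O8 are drawn trans across C2-S6. The alkene offers two reacting carbons. C9 carries one hydrogen and a methyl group, and C7 carries one hydrogen and a trifluoromethoxy group, attached through its oxygen. The methyl group and that oxygen are drawn trans across C9-C7.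

The drawing pairs the ends: C2, the carbon end of the sulfine, meets C9, the carbon with the methyl group, and O8, the oxygen end, meets C7, the carbon that already holds an oxygen. S6 takes no new partner, and the link between S6 and O8 is drawn single on both sides. The saddle point is endo, with the reacting atoms in a ring of five atoms. Endo and exo go by the alkene's methyl group here, and not by its ether group.

The product has a saturated five-membered ring, closed by the new bonds C2-C9 and O8-C7, in which sulfur and oxygen are neighbours and the formal charges are gone. C7 now bears two oxygens, and C2, C7 and C9 are stereocentres, each with a defined configuration as drawn.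

Counted from the separated molecules: electronic energies, gas phase, geometries from B3LYP-D3(BJ)/def2-SVP throughout. From B3LYP/def2-SVP to B3LYP-D3(BJ)/def2-SVP this step's barrier goes from 18.1 kcal/mol to 7.5 kcal/mol: by -10.6 kcal/mol. The class's own record, 423 steps computed alike: a median move of -10.3 kcal/mol, eight of ten from -12.4 kcal/mol to -8.1 kcal/mol: this step lies inside that span. The barrier at B3LYP/def2-SVP with the class's median added came within 2.2 kcal/mol of the barrier at B3LYP-D3(BJ)/def2-SVP in eight of ten or more of these steps: allow for as much on a next step of the class. For this step too the sum came within the allowance: 7.8 kcal/mol, 0.3 kcal/mol from its barrier at B3LYP-D3(BJ)/def2-SVP. A basis as small as def2-SVP describes oxidised sulfur poorly. On the same geometries the more reliable ωB97M-V/def2-TZVP gives this step a barrier of 19.1 kcal/mol.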